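Let's start with the groups at the reacting atoms, and you can read them straight off the drawing: `CC(=O)c1ccc([C:4]#[N+:2][CH2-:3])cc1.c1coc([C:5]#[N:9])n1>>CC(=O)c1ccc([C:4]2=[N:2][CH2:3][N:9]=[C:5]2c2ncco2)cc1`. As drawn, from left to right, this step is a 1,3-dipolar cycloaddition of a nitrile ylide to a cyano group. What is the left-hand molecule? It is the ylide, a chain of three atoms: C4, N2 and C3. C4 carries a benzene ring, and that ring has an acetyl group para to C4. N2 stands between C4 and C3 and bears the formal plus charge. C3 is a methylene end with the formal minus charge. And the partner? It is an oxazole ring with a cyano group on the ring carbon between the ring oxygen and the ring nitrogen. C5 is the carbon of that cyano group, and N9 is its terminal nitrogen, bonded to C5 alone. Now turn to the right-hand side. What is new there? Two bonds form: C4-C5 joins the ylide carbon that carries the benzene ring to the cyano carbon, and C3-N9 joins the methylene end to the cyano nitrogen. Which bonds are gone? None of the drawn bonds breaks. C5-N9, a triple bond in the partner, is a double bond in the product, and the triple bond of the ylide is a double bond there too. The product is one neutral molecule with a five-membered ring of C4, N2, C3, N9 and C5, and C3 lies between the two nitrogens N2 and N9. Each reaction energy is taken between the separate, relaxed molecules of the two sides; the comparison is of electronic energies in the gas phase; both levels are run on one set of geometries, from B3LYP-D3(BJ)/def2-SVP. This step's reaction energy is -65.8 kcal/mol at B3LYP-D3(BJ)/def2-SVP and -68.3 kcal/mol at ωB97M-V/def2-TZVP: a shift of -2.5 kcal/mol. In this class, with 54 steps counted, the shift has a median of -3.0 kcal/mol, eight of ten from -3.8 kcal/mol to -2.5 kcal/mol; this step, one of those counted, lies at the upper end of that span. On a further step of the class, take 3.0 kcal/mol off the value at B3LYP-D3(BJ)/def2-SVP, and the result estimates that step's reaction energy at ωB97M-V/def2-TZVP, give or take 0.8 kcal/mol (how far that span reaches from its median); the margin is on the shift between the two levels alone, not on how accurate either level is. On this step: -65.8 kcal/mol less 3.0 kcal/mol gives -68.8 kcal/mol; the value computed at ωB97M-V/def2-TZVP is -68.3 kcal/mol, a gap of 0.5 kcal/mol, inside the margin; without the median shift the two values lie 2.5 kcal/mol apart.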